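A forecast made from drawings alone has a clear limit, and this case should be read with that limit in mind. The forecaster saw the structures, the bonds that change, the level and the medium; it saw no energy, no length and no bond order from the calculation. The reaction as drawn is `COC(=O)O[C@@H]1C[C@@H:4]2[CH:6]=[CH:2][C@H:8]1[N:3]=[N:1]2>>COC(=O)O[C@@H]1C[CH:4]=[CH:6][CH:2]=[CH:8]1.[N:1]#[N:3]`.

As drawn, from left to right, this step is a retro-Diels-Alder loss of dinitrogen from the bicyclic adduct of an azine and an alkene.

In the reactant, N1 and N3 are joined by a double bond and bridge C4 and C8 of a six-membered carbocycle. The ring double bond lies between C2 and C6, and the carbonate group sits on the ring carbon next to C8. C4-N1 and N3-C8 break, and N1 and N3 leave as dinitrogen. In the ring, C4-C6 and C8-C2 rise to double bonds, while C2-C6 drops to a single bond.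

From these structures the forecaster reasoned that both carbon-nitrogen bonds would cleave in one cyclic flow of electrons. It argued that the new nitrogen triple bond, the opening of the bicycle and the conjugated diene would all pull the step forward. The forecaster expected an easy step because the developing diene conjugation should be felt at the transition state. The forecaster expected the carbon-nitrogen bonds to be only moderately stretched at that point, and that would make the transition state early. The carbonate group next to C8 was thought to perturb the double bond developing at C8. That effect should leave N3-C8 a little longer than C4-N1 at the transition state.

The discussion now passes to the calculation. For all that follows, the level is ωB97M-V/def2-TZVP//B3LYP-D3(BJ)/def2-SVP in the gas phase and the energies are given in free energy (harmonic, 1 atm), unless something else is named; a barrier is counted from the minimum at the reactant end of the path. The step as a whole comes to a reaction energy of -49.5 kcal/mol in free energy (harmonic, 1 atm) between the minima at the two ends of the path at ωB97M-V/def2-TZVP//B3LYP-D3(BJ)/def2-SVP in the gas phase. The path has a single stage, and its saddle point carries a single imaginary frequency of 495i cm-1. The climb in this step appears as a barrier of 7.4 kcal/mol in free energy (harmonic, 1 atm) above the minimum at the reactant end of the path at ωB97M-V/def2-TZVP//B3LYP-D3(BJ)/def2-SVP in the gas phase. The blind forecast of 22.0 kcal/mol for the barrier in free energy (harmonic, 1 atm) above the minimum at the reactant end of the path at ωB97M-V/def2-TZVP//B3LYP-D3(BJ)/def2-SVP in the gas phase came out 14.6 kcal/mol too high.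

The geometry of the two breaking bonds comes next. Along the path one meets C4-N1 measuring 1.53 Å at the reactant end of the path, then C4-N1 measuring 1.81 Å at the transition state. The forecast of 2.05 Å for C4-N1 came out 0.24 Å too long. For the other breaking bond the optimised structures offer N3-C8 measuring 1.52 Å at the reactant end of the path, then N3-C8 measuring 1.82 Å at the transition state. The forecast of 2.12 Å for N3-C8 came out 0.30 Å too long.

How far have the bonds come at the saddle point? Charges are IAO charges and bond orders are Wiberg bond orders in the IAO basis, at B3LYP-D3(BJ)/def2-SVP. The two breaking bonds show a bond order of 0.60 for C4-N1 at the transition state and a bond order of 0.59 for N3-C8. The departing nitrogen pair shows a bond order of 2.32 for N1-N3. In the ring the structure has a bond order of 1.24 for C4-C6, a bond order of 1.24 for C8-C2 and a bond order of 1.60 for C2-C6.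

The charges of the two carbon ends belong beside these figures. C4 holds -0.05 e on C4 at the reactant end of the path, then -0.07 e on C4 at the transition state. C8 holds -0.07 e on C8 at the reactant end of the path, then -0.09 e on C8 at the transition state.

The motion across the saddle point involves both bonds: C4-N1 makes up 53% of the stretching of the two breaking bonds in the imaginary mode, and N3-C8 makes up 47% of the stretching of the two breaking bonds in the imaginary mode. Along the path N3-C8 and C4-N1 change together, and the structure has a synchronicity of 0.99 at the transition state. N3-C8 and C4-N1 are about equally far along at the transition state. The two breaking bonds have made 35% of their change in bond order on average at the transition state. The blind forecast that the transition state would be early holds: the transition state is early.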